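Question: in the reaction `O=c1o[cH:9][cH:1][cH:6][c:4]1C(F)(F)F.FC(F)(F)[C:3]#[CH:5]>>O=C1O[C@H:9]2[CH:1]=[CH:6][C@:4]1(C(F)(F)F)[CH:5]=[C:3]2C(F)(F)F`, which bonds change between the labelled atoms, and how high is the barrier of the step?

In `O=c1o[cH:9][cH:1][cH:6][c:4]1C(F)(F)F` a trifluoromethyl group sits on C4, a reacting atom, and C4 is also bonded to the carbonyl carbon of the ring. The other reacting atom of this ring, C9, bears one hydrogen and is bonded to the ring oxygen. The six-membered ring holds that oxygen and five carbons: the carbonyl carbon, C9, C1, C6 and C4, with C1 and C6 bearing one hydrogen each. In `FC(F)(F)[C:3]#[CH:5]` a second trifluoromethyl group sits on C3, and the other alkyne carbon, C5, bears one hydrogen.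

As drawn, from left to right, this step is a Diels-Alder reaction of a 2-pyrone with an alkyne.

Two bonds form: C4-C5 and C9-C3. Each new bond joins a carbon bearing a trifluoromethyl group to a carbon bearing a hydrogen. As drawn, the ring of the reactant has the double bonds C9-C1 and C4-C6, joined by the single bond C6-C1. C9-C1 drops to a single bond, C4-C6 drops to a single bond, and C6-C1 rises to a double bond. C5-C3, the triple bond of the alkyne, drops to a double bond.

The product `O=C1O[C@H:9]2[CH:1]=[CH:6][C@:4]1(C(F)(F)F)[CH:5]=[C:3]2C(F)(F)F` has a new six-membered carbon ring, made of C4, C5, C3, C9, C1 and C6. C4 and C9 are now bridgeheads, linked by three bridges of two atoms each: C6 and C1, C5 and C3, and the carbonyl carbon and the ring oxygen. C4 keeps its trifluoromethyl group and has no hydrogen; C9 keeps its hydrogen and its oxygen.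

Both barriers count from the separated molecules, at B3LYP-D3(BJ)/def2-SVP, with geometries and harmonic frequencies of that level, as ideal gases at 298.15 K and 1 atm each; in this class two molecules meet at the saddle point. Added here are the changes in zero-point energy and thermal enthalpy and the entropy term, which is minus the temperature times the change in entropy. A correction of +13.3 kcal/mol leads from 14.3 kcal/mol in electronic energy to 27.6 kcal/mol in free energy. By itself the entropy term is +13.1 kcal/mol: two molecules that moved freely are one unit at the saddle point, and that motion is now vibration. 157 reactions of the class are counted: their median correction is +13.5 kcal/mol, and four of five run from +12.4 kcal/mol to +14.8 kcal/mol; here it lies inside that range. Adding 13.5 kcal/mol to the electronic barrier of each of these reactions gave the one in free energy to within 1.3 kcal/mol in at least four cases in five: the margin to keep. For this reaction the sum is 27.8 kcal/mol, the computed barrier 27.6 kcal/mol: a gap of 0.2 kcal/mol, inside the margin.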